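Look at the drawing with me: `CC(=O)O[c:9]1nc[cH:5][n:4][n:1]1.COC(=O)C[C:7]#[CH:3]>>COC(=O)C[c:7]1[c:9](OC(C)=O)nc[cH:5][cH:3]1.[N:4]#[N:1]`

On the left you have a six-membered ring with three nitrogens. Follow the ring round: C9 carries the acetoxy group and is bonded to N1 and to a ring nitrogen that has no label, N1 is bonded to N4, N4 to C5, and C5 carries a hydrogen. Beside it stands the alkyne, where C7 carries a methylene group leading to the methyl ester and C3 is the terminal carbon with its hydrogen.

Now read across the arrow. Two bonds form, C9-C7 and C5-C3, and two break, C9-N1 and N4-C5. N1 and N4 leave the ring as dinitrogen. The product you are left with is a six-membered ring with one nitrogen. In it the acetoxy group on C9 stands next to the methylene group on C7, and C5 is bonded to C3.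

The step drawn here, read from left to right, is a Diels-Alder reaction of a triazine or pyridazine with an alkyne in which dinitrogen leaves in the same kinetic step. From the saddle point the path followed at this level leads down to the aromatic ring and dinitrogen and passes the bicyclic adduct's geometry without stopping at a minimum.

Some ground rules for the numbers: here the level is B3LYP-D3(BJ)/def2-SVP in the gas phase, energies are told in electronic energy and a barrier is measured from the complex of the two partners, save where something else is named; bond orders are Wiberg bond orders in the IAO basis and charges are IAO charges.

Keep your eye on C9 and C5 in the ring and on C7 and C3 in the alkyne: at 1% of the stretch of the path in which the bonds change, the electronic energy at B3LYP-D3(BJ)/def2-SVP in the gas phase is 18.7 kcal/mol above the complex of the two partners, with C9-C7 at 2.62 Å (bond order 0.07), C5-C3 at 2.40 Å (0.10), C9-N1 at 1.35 Å (1.35), N4-C5 at 1.34 Å (1.42).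

How high is the climb? The calculation gives a barrier of 28.4 kcal/mol at B3LYP-D3(BJ)/def2-SVP in the gas phase, in electronic energy, above the complex of the two partners. Beside it stands a barrier of 31.2 kcal/mol at ωB97M-V/def2-TZVP//B3LYP-D3(BJ)/def2-SVP in the gas phase, in electronic energy, above the complex of the two partners.

Where does the transition state lie? 19% of the stretch of the path in which the bonds change lies before the transition state. At the transition state the four forming and breaking bonds stand, on average, at 20% of their change in bond order; under 40% counts as early and over 60% as late, so it is early; the per cent of the stretch measures something else, the place on the way. The path runs in two stages through a single transition state, with no minimum between them.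

Do the four bonds change together or one after the other? Along the path C5-C3 changes before C9-N1, and along the path C9-C7 changes before N4-C5.

And the two bonds that break, how do C9-N1 and N4-C5 go with each other? Along the path N4-C5 and C9-N1 change together, and N4-C5 and C9-N1 are about equally far along at the transition state.

Where does each bond reach the midpoint of its change? C5-C3 has made half of its change by 30% of the stretch of the path in which the bonds change, and C9-C7 has made half of its change by 38% of that stretch. For the two ring bonds, C9-N1 has made half of its change by 67% of that stretch, and N4-C5 has made half of its change by 65% of that stretch.

Go back to C9 and C5 now, each with its old and its new bond: at 51% of the stretch of the path in which the bonds change, the electronic energy at B3LYP-D3(BJ)/def2-SVP in the gas phase is 14.0 kcal/mol below the complex of the two partners, with C9-C7 at 1.66 Å (bond order 0.89), C5-C3 at 1.54 Å (0.98), C9-N1 at 1.51 Å (0.91), N4-C5 at 1.53 Å (0.91). The point at 51% of that stretch is not the path's end: its energy stands 83.2 kcal/mol above the minimum at the product end of the path. The whole step comes out with a reaction energy of -97.2 kcal/mol at B3LYP-D3(BJ)/def2-SVP in the gas phase, in electronic energy, between the minima at the two ends of the path.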